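In `CO[C:8](=[O:4])[N-:7][N+:2]#[C:6]c1ccccn1>>CO[c:8]1[o:4][c:6](-c2ccccn2)[n:2][n:7]1`, a pyridine ring sits on C6, joined through the ring carbon next to the pyridine nitrogen, while C8 carries a methoxy group and the carbonyl oxygen O4 and is bonded to N7. As drawn, from left to right, this step is a ring closure of an N-acyl nitrile imine to a 1,3,4-oxadiazole. The ring closes through the carbonyl oxygen of the alkoxycarbonyl group on nitrogen, not through that group's alkoxy oxygen.

The molecule on the left is an open chain attached to the pyridine ring. N7 bears a formal negative charge, and N2 bears a formal positive charge and is triple-bonded to C6. The molecule on the right is neutral and has two rings: the pyridine and a new five-membered ring made up of O4, C6, N2, N7 and C8. The new bond is C6-O4, which joins the carbon at one end of the chain to the carbonyl oxygen at the other and closes the ring. No pair of atoms bonded on the left is separated on the right. The changes elsewhere are changes of bond type in the drawing. C8-O4 drops to a single bond, and N7-C8 rises to a double bond. C6-N2, drawn triple on the left, is drawn double on the right. O4 is now a ring oxygen, bonded to both C8 and C6.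

Both levels are run on one set of geometries, from B3LYP-D3(BJ)/def2-SVP; the comparison is of electronic energies in the gas phase; reaction energies are differences between the reactant and the product, each at its lowest located minimum. For this step the calculation gives a reaction energy of -21.3 kcal/mol at B3LYP/def2-SVP and of -22.2 kcal/mol at B3LYP-D3(BJ)/def2-SVP; that is a shift of -0.9 kcal/mol. For this class (134 counted steps), the shift has a median of -0.9 kcal/mol, eight of ten from -1.0 kcal/mol to -0.5 kcal/mol; among those counted, this step lies inside that span. With a further step of this class in hand, the reaction energy at B3LYP-D3(BJ)/def2-SVP is estimated as the one at B3LYP/def2-SVP less 0.9 kcal/mol, with a margin of 0.4 kcal/mol, that span's farthest reach from its median; it is the shift's spread that the margin measures: how near either level comes to the true value is another matter. On this step -21.3 kcal/mol less 0.9 kcal/mol gives -22.2 kcal/mol, which is the value computed at B3LYP-D3(BJ)/def2-SVP to the tenth. This step's reaction energy is better taken from ωB97M-V/def2-TZVP, which on the same geometries gives -31.3 kcal/mol.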